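`COC(=O)[C:5](C#N)=[N+:2]=[N-:8].C1CC1[C:4]#[CH:6]`

Two bonds have to be made here, C5-C6 and N8-C4, and the drawing lays out the job: `COC(=O)[C:5](C#N)=[N+:2]=[N-:8].C1CC1[C:4]#[CH:6]>>COC(=O)[C@@:5]1(C#N)[N:2]=[N:8][C:4](C2CC2)=[CH:6]1`. The step drawn here, read from left to right, is a 1,3-dipolar cycloaddition of a diazo compound to an alkyne. On the left stand two molecules. The diazo compound carries a methyl ester and a cyano group on C5, the carbon joined to the chain of N2 and N8, and it is drawn with a plus charge on N2 and a minus charge on N8. The other molecule is a terminal alkyne: C6 carries the hydrogen, and C4 carries a cyclopropyl ring. On the right stands one neutral molecule, a five-membered ring made of C5, N2, N8, C4 and C6. The new bond C5-C6 joins the diazo carbon to the hydrogen-bearing end of the alkyne. The new bond N8-C4 joins the end nitrogen of the diazo group to the alkyne carbon with the cyclopropyl ring. C5-N2 drops to a single bond. C6-C4, drawn triple in the alkyne, is drawn double in the ring. No atom leaves either molecule. In the product, C5 carries four different groups: the ester, the cyano group, N2 and C6. A reaction energy is the difference between the separate, relaxed molecules of the two sides; both levels are run on one set of geometries, from B3LYP-D3(BJ)/def2-SVP; all energies are electronic energies in the gas phase. This step's reaction energy reads -40.0 kcal/mol at B3LYP-D3(BJ)/def2-SVP and -42.8 kcal/mol at ωB97M-V/def2-TZVP; the shift is -2.8 kcal/mol. Among the 479 steps counted for this class, the same change of level shifts the reaction energy by -2.4 kcal/mol in the median, by -4.2 kcal/mol to -0.6 kcal/mol in eight of ten; this step is among those counted and lies inside that span. Given a further step of the class, take 2.4 kcal/mol off the value at B3LYP-D3(BJ)/def2-SVP, and the result estimates its reaction energy at ωB97M-V/def2-TZVP, usually to within 1.8 kcal/mol (how far the span above reaches from its median); that margin is on the change of level alone. Worked on this step, -40.0 kcal/mol less 2.4 kcal/mol makes -42.4 kcal/mol, where ωB97M-V/def2-TZVP gives -42.8 kcal/mol; 0.4 kcal/mol apart, inside the margin.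

How often such an estimate holds was counted on some computed cases of the class; for further cases it may hold less often.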